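Take what the forecaster had in front of it: the structures, the bonds that change, the level and the medium. It had no number from the calculation, whether energy, length or charge. The step as drawn is `CS[c:6]1o[cH:1][cH:8][cH:9]1.c1coc(C[CH:7]=[O:5])c1>>CS[C@:6]12O[C@H:1]([CH:8]=[CH:9]1)[O:5][C@H:7]2Cc1ccco1`. The step drawn here, read from left to right, is a hetero-Diels-Alder reaction of a diene with a heterodienophile. Partner A is `CS[c:6]1[cH:9][cH:8][cH:1]o1`, which bears C1, C6, C8 and C9, and partner B is `[O:5]=[CH:7]Cc1ccco1`, which bears O5 and C7.

Partner A is a five-membered ring with one oxygen. A methylthio group stands on C6, next to that oxygen, and C1, on the oxygen's other side, carries only hydrogen. Partner B has an aldehyde group, with C7 double-bonded to O5, and a methylene links C7 to a second furan ring. Two bonds form, C6-C7 and C1-O5. In the drawn product the ring oxygen of partner A bridges C1 and C6. C9-C8 rises to a double bond, while C6-C9 and C8-C1 drop to single bonds, and C7-O5 drops to a single bond as well. That much anyone can read off the drawing. The drawing leaves open what the step costs and how the saddle point looks.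

The forecaster thought that the methylthio group would help the furan react with the carbonyl. The forecaster reasoned that nothing activated the aldehyde. It reasoned that the furan had to give up the stabilization of its ring. From these costs the forecaster guessed a single figure for the barrier. Both forming bonds should be stretched beyond their final lengths at the saddle point. The forecaster expected C6-C7 to be the longer of the two because C6 was the substituted carbon. It reasoned, mistakenly, that the carbon-oxygen contact would act over a longer range, when carbon-oxygen bonding in fact has a shorter reach than carbon-carbon bonding. The forecaster judged that both bonds would be formed to a comparable degree. The saddle point should then lie roughly midway between reactants and product.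

Turn to the calculation. The setting, unless another is named: electronic energy, ωB97M-V/def2-TZVP//B3LYP-D3(BJ)/def2-SVP, the gas phase, with a barrier measured from the separated molecules. The path runs in one stage, through a saddle point of exo shape whose reacting atoms form a ring of six atoms. How high is that saddle point? On the geometries optimised at B3LYP-D3(BJ)/def2-SVP, the saddle point's and those of the minima on both sides, the barrier in electronic energy above the separated molecules in the gas phase comes to 25.6 kcal/mol at B3LYP-D3(BJ)/def2-SVP, 24.5 kcal/mol at M06-2X/6-31G(d), 28.4 kcal/mol at ωB97X-D/6-311+G(d,p), 30.6 kcal/mol at ωB97X-D/def2-TZVP and 27.0 kcal/mol at ωB97M-V/def2-TZVP. The blind forecast of 27.0 kcal/mol for the barrier in electronic energy above the separated molecules at ωB97M-V/def2-TZVP//B3LYP-D3(BJ)/def2-SVP in the gas phase turned out exactly right, which counts as a hit.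

The climb can be split between the two molecules. The 32.2 kcal/mol of electronic energy to distort partner A, the 20.5 kcal/mol of electronic energy to distort partner B and the electronic interaction energy of -27.1 kcal/mol between them add up to the barrier of 25.6 kcal/mol in electronic energy above the separated molecules at B3LYP-D3(BJ)/def2-SVP in the gas phase. The whole step comes to a reaction energy of -0.7 kcal/mol between the separate, relaxed molecules of the two sides, in electronic energy at ωB97M-V/def2-TZVP//B3LYP-D3(BJ)/def2-SVP in the gas phase. Next, two continuum models. The barrier, counted from the separated molecules, moves by 0.9 kcal/mol on the way from the gas phase into the SMD (solvation model based on density) continuum model of acetonitrile, at B3LYP-D3(BJ)/def2-SVP, in electronic energy: the two values count as about the same. The barrier, counted from the separated molecules, moves by 0.8 kcal/mol on the way from the gas phase into the SMD (solvation model based on density) continuum model of toluene, at B3LYP-D3(BJ)/def2-SVP, in electronic energy: the two values count as about the same.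

Now the geometry of the saddle point. The optimised structure has C6-C7 measuring 1.93 Å at the transition state. For this bond, the forecast of 2.20 Å for C6-C7 turned out 0.27 Å too long. Then comes C6-C7 measuring 1.58 Å at the product end of the path. On the oxygen side of the ring the calculation has C1-O5 measuring 1.96 Å at the transition state. The forecast of 2.05 Å for C1-O5 turned out 0.09 Å too long, which counts as a hit. The path closes with C1-O5 measuring 1.44 Å at the product end of the path.

Lengths are one view of the bonds, and electron counts are another. By bond order is meant the Wiberg bond order in the IAO basis, by charge the IAO charge, at B3LYP-D3(BJ)/def2-SVP. The two forming bonds show a C6-C7 bond order of 0.55 at the transition state and a C1-O5 bond order of 0.40. The furan ring shows a C9-C8 bond order of 1.63, a C6-C9 bond order of 1.17 and a C8-C1 bond order of 1.23. The aldehyde's carbon-oxygen bond stands with a C7-O5 bond order of 1.33.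

Which way does charge move between the partners? The gap from the HOMO of partner B to the LUMO of partner A at B3LYP-D3(BJ)/def2-SVP, 6.0 eV, is larger than the gap from the HOMO of partner A to the LUMO of partner B at B3LYP-D3(BJ)/def2-SVP, 5.0 eV. Partner A has given up 0.28 e of charge at the transition state, and partner B has taken up 0.28 e of charge at the transition state. On the aldehyde carbon the path starts with 0.27 e on C7 at the reactant end of the path and reaches 0.13 e on C7 at the transition state. For the aldehyde oxygen, the same two points have -0.38 e on O5 at the reactant end of the path and -0.48 e on O5 at the transition state.

How far have the forming bonds come? C6-C7 has covered 59% of the way to its product bond order, and C1-O5 has covered 43% of the way to its product bond order. On average the two forming bonds stand at 51% of their change in bond order. As for the place of the saddle point on the path, the blind forecast that the transition state would be central holds: the transition state is central.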